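The reactant `[H]/[N:8]=[C:2](N)\[C:1](O)=[C:6](\C)O` is a chain of four reacting atoms, N8, C2, C1 and C6. N8 carries one hydrogen and is doubly bonded to C2. C2 also bears an amino group and is joined by a single bond to C1. C1 bears a hydroxyl group and is doubly bonded to C6, which holds a methyl group and a second hydroxyl group.

What has to happen to reach `C[C@:6]1(O)[C@@:2]2(N)[NH:8][C@:1]21O`? C6-C2 forms and C1-N8 forms. Each new bond closes a three-membered ring, and the two rings share the bond between C1 and C2. C1-C6 drops to a single bond, and C2-N8 drops to a single bond. The four reacting atoms make up the ring of the transition state.

What would one expect from the structures alone? The forecaster reasoned that closing a conjugated chain of four atoms into two small fused rings should be costly, so it expected a very large barrier. It reasoned that the transition state should look much like the product, so it expected a late one. The forecaster pictured C6 as the nucleophilic end of the enol (probably mistakenly: with a hydroxyl group on each alkene carbon, the conjugated amidine should leave C1 the more nucleophilic one) and C2 as the electrophilic carbon between two nitrogens. It therefore expected C6 to attack C2 at the outset, which should push electron density onto N8. The forecaster thought that N8 would then swing onto C1 in a second stage, so that a single transition state would sit on a path of two stages.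

Two conventions are needed to follow the path: the level is B3LYP-D3(BJ)/def2-SVP in the gas phase and the energies are given in electronic energy, unless something else is named; a barrier is counted from the minimum at the reactant end of the path. Further, bond orders are Wiberg bond orders in the IAO basis and charges are IAO charges.

Where do the two pairs of atoms stand at the start of the stretch? The calculation gives that at 2% of the stretch of the path in which the bonds change the electronic energy at B3LYP-D3(BJ)/def2-SVP in the gas phase is 47.6 kcal/mol above the minimum at the reactant end of the path, with C6-C2 at 2.23 Å (bond order 0.08), C1-N8 at 2.36 Å (0.07).

How high is the top of the path? The calculation gives an 89.8 kcal/mol barrier in electronic energy above the minimum at the reactant end of the path at B3LYP-D3(BJ)/def2-SVP in the gas phase. On the same geometries the second method gives a 90.8 kcal/mol barrier in electronic energy above the minimum at the reactant end of the path at ωB97M-V/def2-TZVP//B3LYP-D3(BJ)/def2-SVP in the gas phase. On the height: the blind forecast of 65.0 kcal/mol for the barrier in electronic energy above the minimum at the reactant end of the path at B3LYP-D3(BJ)/def2-SVP in the gas phase came out 24.8 kcal/mol too low.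

Where on the stretch does the top lie? According to the calculation, the transition state comes at 54% of the stretch of the path in which the bonds change. On the position: the blind forecast that the transition state would be late does not hold: judged by how far the bond changes have come, the transition state is central.

What do the two new bonds look like past the top? The distances to watch are again those between C6 and C2 and between C1 and N8. The calculation gives that at 74% of the stretch of the path in which the bonds change the electronic energy at B3LYP-D3(BJ)/def2-SVP in the gas phase is 83.1 kcal/mol above the minimum at the reactant end of the path, with C6-C2 at 1.58 Å (bond order 0.82), C1-N8 at 1.99 Å (0.65).

How far along the stretch does each new bond pass its midpoint? By the bond orders of the calculation, C6-C2 reaches half of its change at 44% of the stretch of the path in which the bonds change, and C1-N8 reaches half of its change at 57% of that stretch. On the sequence: the blind forecast that C6-C2 would change before C1-N8 along the path has the numbers leaning for it: they put C6-C2 ahead, though not by enough on every measure for a firm call.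

One question about the course of the path remains. On the shape: the forecast that the path would run in two stages does not hold: the path runs in one stage.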